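Student: How close did a forecast made from the structures alone come for this step?

Tutor: Let us begin with what the forecaster could see. It had the structures and the list of bonds that change, along with the level and the medium, and it had no number of the calculation.

The step as drawn is `c1ccc([N-:6][N+:1]#[CH:9])cc1.c1cncc([C:4]#[CH:7])c1>>c1ccc(-[n:6]2[n:1][cH:9][c:4](-c3cccnc3)[cH:7]2)cc1`. The step drawn here, read from left to right, is a 1,3-dipolar cycloaddition of a nitrile imine to an alkyne. Partner A is `[CH:9]#[N+:1][N-:6]c1ccccc1`, which bears N1, N6 and C9, and partner B is `[CH:7]#[C:4]c1cccnc1`, which bears C4 and C7.

Read the drawing slowly. N6 carries the phenyl ring and is joined to N1, and N1 is joined to C9, which carries one hydrogen. C4 carries the pyridine ring, and C7 is the alkyne carbon with the hydrogen at the end. Two bonds form, C9-C4 and N6-C7, and these close a five-membered ring that holds N6, N1, C9, C4 and C7.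

The forecaster reasoned that the dipole should have a small gap between its frontier orbitals, so it expected a low barrier. The pyridine ring was thought to lower the empty orbital of the alkyne and to help the interaction with the dipole. The forecaster expected the two forming bonds to differ in length. The forecaster reasoned that the carbon-carbon bond should form more readily, with the phenyl group on N6 delaying the other side. It expected C9-C4 to be the shorter at the transition state and N6-C7 the longer. The forecaster concluded that both distances would stay well above their final values, so the transition state should come early.

Now we can open the calculation, and energies come next: unless the sentence names something else, read every energy as electronic energy at ωB97M-V/def2-TZVP on geometries from B3LYP-D3(BJ)/def2-SVP in the gas phase and every barrier as measured from the separated molecules. The path has a single stage. Its saddle point carries a single imaginary frequency of 370i cm-1. One computed height is a barrier that comes to 6.0 kcal/mol above the separated molecules, in electronic energy at B3LYP-D3(BJ)/def2-SVP in the gas phase. The figure to settle on is a barrier that comes to 9.1 kcal/mol above the separated molecules, in electronic energy at ωB97M-V/def2-TZVP//B3LYP-D3(BJ)/def2-SVP in the gas phase. The blind forecast of 9.0 kcal/mol for the barrier in electronic energy above the separated molecules at ωB97M-V/def2-TZVP//B3LYP-D3(BJ)/def2-SVP in the gas phase proved 0.1 kcal/mol too low, which counts as a hit. The whole step comes with a -109.9 kcal/mol reaction energy between the separate, relaxed molecules of the two sides, in electronic energy at ωB97M-V/def2-TZVP//B3LYP-D3(BJ)/def2-SVP in the gas phase.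

Now look at the two forming bonds in the optimised structure, one at a time. The carbon side has C9-C4 at 2.32 Å at the transition state. The forecast of 2.25 Å for C9-C4 proved 0.07 Å too short, which counts as a hit. The nitrogen side has N6-C7 at 2.40 Å. The forecast of 2.35 Å for N6-C7 proved 0.05 Å too short, which counts as a hit. Further on we meet C9-C4 at 1.43 Å at the product end of the path and N6-C7 at 1.37 Å. In the motion across the saddle point, C9-C4 makes up 78% of the stretching of the two forming bonds in the imaginary mode, and N6-C7 makes up 22% of the stretching of the two forming bonds in the imaginary mode.

What did it cost to bring the molecules to that shape? The electronic distortion energy of partner B at B3LYP-D3(BJ)/def2-SVP in the gas phase, 6.1 kcal/mol, is smaller than that of partner A, 10.4 kcal/mol. The two distorted molecules then meet with an electronic interaction energy of -10.6 kcal/mol between the two distorted partners at the transition state at B3LYP-D3(BJ)/def2-SVP in the gas phase.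

How far have the bonds come at that point? Here we need a definition: by bond order is meant the Wiberg bond order in the IAO basis, by charge the IAO charge, at B3LYP-D3(BJ)/def2-SVP. The forming bonds stand at a bond order of 0.22 for C9-C4 at the transition state and a bond order of 0.19 for N6-C7. The bonds already present in the two molecules carry a bond order of 1.44 for N1-N6, a bond order of 2.13 for C9-N1 and a bond order of 2.58 for C4-C7. In terms of progress, C9-C4 has made 18% of its change in bond order, and N6-C7 has made 15% of its change in bond order. The two forming bonds have made 16% of their change in bond order on average. As to where the saddle point lies along the path, the blind forecast that the transition state would be early holds: the saddle point is early.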